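`COC(=O)[c:6]1c(=O)o[cH:5][cH:7][cH:4]1.C[C:1]([N+](=O)[O-])=[CH2:2]`

In the ring partner, C6 carries the ester group and stands next to the ring carbonyl carbon, while C5 is bonded to the ring oxygen. C4 and C7 lie between these two carbons, and each bears one hydrogen. In the other partner, C1 carries a methyl group and a nitro group, and C2 is a methylene end. The step is drawn as `COC(=O)[c:6]1c(=O)o[cH:5][cH:7][cH:4]1.C[C:1]([N+](=O)[O-])=[CH2:2]>>COC(=O)[C@@:6]12C(=O)O[C@@H:5]([CH:7]=[CH:4]1)[C@@:1](C)([N+](=O)[O-])[CH2:2]2`. Two bonds form, C6-C2 and C5-C1, while C2-C1 drops to a single bond and C4-C7 rises to a double bond. The step drawn here, read from left to right, is a Diels-Alder reaction of a 2-pyrone with an alkene.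

The forecaster reasoned that both partners were poor in electrons and would make a mismatched pair. It reasoned that the ring would also give up its delocalization. The forecaster expected a further cost from the quaternary centres at C6 and C1. A barrier above that of a matched pair was expected. Trading two pi bonds for two sigma bonds should release energy, but the forecaster thought that the bicyclic product and the lost ring conjugation would temper that release.

For the numbers that follow, the level is ωB97M-V/def2-TZVP//B3LYP-D3(BJ)/def2-SVP in the gas phase and the energies are given in electronic energy, unless something else is named; a barrier is counted from the separated molecules. The calculation finds a 16.2 kcal/mol barrier in electronic energy above the separated molecules at ωB97M-V/def2-TZVP//B3LYP-D3(BJ)/def2-SVP in the gas phase. The blind forecast of 27.0 kcal/mol for the barrier in electronic energy above the separated molecules at ωB97M-V/def2-TZVP//B3LYP-D3(BJ)/def2-SVP in the gas phase was 10.8 kcal/mol too high.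

Adding zero-point energy brings a 17.7 kcal/mol barrier in electronic energy with zero-point energy above the separated molecules at ωB97M-V/def2-TZVP//B3LYP-D3(BJ)/def2-SVP in the gas phase. Enthalpy gives a 17.0 kcal/mol barrier in enthalpy above the separated molecules at ωB97M-V/def2-TZVP//B3LYP-D3(BJ)/def2-SVP in the gas phase. Free energy then comes out as a 32.2 kcal/mol barrier in free energy (harmonic, 1 atm) above the separated molecules at ωB97M-V/def2-TZVP//B3LYP-D3(BJ)/def2-SVP in the gas phase. The treatment of low modes after Grimme places each vibration's entropy between that of a harmonic oscillator and that of a free rotor, closer to the rotor the softer the vibration, while zero-point energy and enthalpy stay harmonic. With this treatment the saddle point stands at a 32.3 kcal/mol barrier in free energy (low modes after Grimme, 1 atm) above the separated molecules at ωB97M-V/def2-TZVP//B3LYP-D3(BJ)/def2-SVP in the gas phase. A change of standard state yields a 30.3 kcal/mol barrier in free energy (harmonic, 1 M) above the separated molecules at ωB97M-V/def2-TZVP//B3LYP-D3(BJ)/def2-SVP in the gas phase and a 30.4 kcal/mol barrier in free energy (low modes after Grimme, 1 M) above the separated molecules at ωB97M-V/def2-TZVP//B3LYP-D3(BJ)/def2-SVP in the gas phase.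

The same geometries can also be taken through other levels. Side by side, the barrier in electronic energy above the separated molecules in the gas phase, always with the saddle point and the minima on both sides as optimised at B3LYP-D3(BJ)/def2-SVP, comes to 11.4 kcal/mol at B3LYP-D3(BJ)/def2-SVP, 16.9 kcal/mol at B3LYP-D3(BJ)/def2-TZVP, 12.2 kcal/mol at M06-2X/6-31G(d), 13.3 kcal/mol at PBE0-D3(BJ)/def2-TZVP and 16.2 kcal/mol at ωB97M-V/def2-TZVP. Against the geometry's own level, going from B3LYP-D3(BJ)/def2-SVP to B3LYP-D3(BJ)/def2-TZVP//B3LYP-D3(BJ)/def2-SVP, in electronic energy in the gas phase, raises the barrier, counted from the separated molecules, by 5.5 kcal/mol. Likewise, going from B3LYP-D3(BJ)/def2-SVP to PBE0-D3(BJ)/def2-TZVP//B3LYP-D3(BJ)/def2-SVP, in electronic energy in the gas phase, raises the barrier, counted from the separated molecules, by 1.9 kcal/mol, and going from B3LYP-D3(BJ)/def2-SVP to M06-2X/6-31G(d)//B3LYP-D3(BJ)/def2-SVP, in electronic energy in the gas phase, moves the barrier, counted from the separated molecules, by 0.8 kcal/mol, which counts as about the same.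

Solvent comes last. Going from the gas phase to a conductor-like polarizable continuum model of acetonitrile at B3LYP-D3(BJ)/def2-SVP, in electronic energy, raises the barrier, counted from the separated molecules, by 2.1 kcal/mol. In the same comparison, going from the gas phase to the SMD (solvation model based on density) continuum model of acetonitrile at B3LYP-D3(BJ)/def2-SVP, in electronic energy, moves the barrier, counted from the separated molecules, by 0.9 kcal/mol, which counts as about the same, and going from the gas phase to the SMD (solvation model based on density) continuum model of toluene at B3LYP-D3(BJ)/def2-SVP, in electronic energy, raises the barrier, counted from the separated molecules, by 1.1 kcal/mol.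

The step ends with a -24.1 kcal/mol reaction energy in electronic energy between the minima at the two ends of the path at ωB97M-V/def2-TZVP//B3LYP-D3(BJ)/def2-SVP in the gas phase. Next comes a -15.1 kcal/mol reaction energy in electronic energy between the minima at the two ends of the path at B3LYP-D3(BJ)/def2-SVP in the gas phase. The last figure is a -32.2 kcal/mol reaction energy in electronic energy between the separate, relaxed molecules of the two sides at ωB97M-V/def2-TZVP//B3LYP-D3(BJ)/def2-SVP in the gas phase. The blind forecast of -15.0 kcal/mol for the reaction energy in electronic energy between the separate, relaxed molecules of the two sides at ωB97M-V/def2-TZVP//B3LYP-D3(BJ)/def2-SVP in the gas phase was 17.2 kcal/mol too high.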